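Which bonds does the step `Clc1ccc([N:9]=[N+:5]=[N-:2])cc1.C/[CH:6]=[CH:7]/C=O>>C[C@H:6]1[N:2]=[N:5][N:9](c2ccc(Cl)cc2)[C@@H:7]1C=O` make and change, and what does each molecule on the two sides look like? Two bonds have to be made, N9-C7 and N2-C6, and the drawing shows no bond that has to be broken outright, while C7-C6 drops to a single bond and N9-N5 drops to a single bond. The step drawn here, read from left to right, is a 1,3-dipolar cycloaddition of an azide to an alkene. The azide is a chain of three nitrogens, N9, N5 and N2, drawn with a double bond on each side of N5. N5 carries a formal positive charge and N2 a formal negative charge. N9 is attached to a benzene ring, and that ring carries a chlorine para to N9. The alkene is crotonaldehyde. C6 carries a methyl group and a hydrogen, C7 carries an aldehyde group and a hydrogen, and the methyl and aldehyde groups stand trans across the double bond C7-C6. The product is one molecule, in which the two new bonds close a ring of five atoms, three nitrogens and two carbons. The one double bond of that ring joins N2 and N5, and the product carries no formal charges. N9 is now bonded to three atoms: N5, C7 and a carbon of the chlorophenyl ring. C6 and C7 are both stereocentres in the product, with the methyl group on C6 and the aldehyde group on C7 as substituents of the ring. A reaction energy is the difference between the separate, relaxed molecules of the two sides; electronic energies in the gas phase are used throughout; both levels are run on one set of geometries, from B3LYP-D3(BJ)/def2-SVP. This step's reaction energy is -23.1 kcal/mol at B3LYP-D3(BJ)/def2-SVP and -16.6 kcal/mol at B3LYP-D3(BJ)/def2-TZVP; that is a shift of +6.5 kcal/mol. Over 636 counted steps of this class, shifts run from +6.1 kcal/mol to +8.1 kcal/mol in eight cases of ten, with a median of +6.8 kcal/mol; among those counted, this step lies inside that span. On a further step of the class, its reaction energy at B3LYP-D3(BJ)/def2-SVP plus 6.8 kcal/mol stands for the one at B3LYP-D3(BJ)/def2-TZVP, with a margin of 1.3 kcal/mol (how far that span reaches from its median); the margin tells how well the one level can stand in for the other in this class, not how accurate either is. On this step: -23.1 kcal/mol plus 6.8 kcal/mol gives -16.3 kcal/mol; at B3LYP-D3(BJ)/def2-TZVP the calculation gives -16.6 kcal/mol; the two values lie 0.3 kcal/mol apart, inside the margin. This step's reaction energy is better taken from ωB97M-V/def2-TZVP, which on the same geometries gives -26.9 kcal/mol.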